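Start where nothing has changed yet, and ask only what the drawings allow. One partner is `COC(=O)[C:3](C)=[N+:2]=[N-:5]`. Its carbon C3 carries a methyl group and a methyl ester group, and it is joined to N2, which is joined in turn to the terminal nitrogen N5. As drawn, N2 bears a positive formal charge and N5 a negative one. The other partner is `C1[CH:6]=[CH:9]1`, a ring of three carbons in which C6 and C9 share the double bond. The product is `COC(=O)[C@:3]1(C)[N:2]=[N:5][C@@H:9]2C[C@H:6]12`.

What has to happen to get from one side to the other? Reading the labels, C3-C6 forms and N5-C9 forms. The atoms C3, N2, N5, C9 and C6 then make up a new ring of five, which shares the edge C6-C9 with the three-membered ring. In the drawings C6-C9 drops to a single bond, and C3-N2 drops to a single bond as well.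

The drawings leave several things open. How many stages does the path have? Where on it does the transition state lie? How high is the climb? And how do the two new bonds stand at a given point?

To speak of a bond that is only partly made, a yardstick is needed: bond orders are Wiberg bond orders in the IAO basis. To speak of heights, a convention is needed too: the level is B3LYP-D3(BJ)/def2-SVP in the gas phase and the energies are given in electronic energy, unless something else is named; a barrier is counted from the complex of the two partners.

The number of stages comes before anything else, because a count of barriers depends on it. In the calculation the path has a single stage. There is then one saddle point to locate, with the reacting atoms in a ring of five atoms and the ester carbonyl group s-trans to the C3-N2 double bond.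

Now walk in from the reactant end and stop on the climb. The things to look at there are the two gaps, C3 to C6 and N5 to C9, and what the energy is: at 24% of the stretch of the path in which the bonds change the electronic energy at B3LYP-D3(BJ)/def2-SVP in the gas phase is 11.6 kcal/mol above the complex of the two partners, with C3-C6 at 2.37 Å (bond order 0.20), N5-C9 at 2.38 Å (0.19).

Where is the top from here? The computed path says that the transition state comes at 30% of the stretch of the path in which the bonds change, and judged by how far the bond changes have come, the transition state is early.

What does the top cost? The path's own answer is a 12.2 kcal/mol barrier in electronic energy above the complex of the two partners at B3LYP-D3(BJ)/def2-SVP in the gas phase. A sceptic wants a second opinion on the same geometry, and it comes out as a 14.5 kcal/mol barrier in electronic energy above the complex of the two partners at ωB97M-V/def2-TZVP//B3LYP-D3(BJ)/def2-SVP in the gas phase.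

How do the two new bonds pass their midpoints? Each has its own mark on the path: C3-C6 is half changed at 45% of the stretch of the path in which the bonds change, and N5-C9 is half changed at 50% of that stretch.

One further stop, on the product side of the saddle point, shows the same two distances and the energy again: at 74% of the stretch of the path in which the bonds change the electronic energy at B3LYP-D3(BJ)/def2-SVP in the gas phase is 17.5 kcal/mol below the complex of the two partners, with C3-C6 at 1.77 Å (bond order 0.84), N5-C9 at 1.88 Å (0.76).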